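`C[S@@:9]([CH2:6][CH3:5])=[N:1]S(=O)(=O)c1ccoc1`

On the sulfur S9 of this compound sit a methyl group and an ethyl group, and S9 is double-bonded to N1. The ethyl group is attached through its methylene carbon C6, and its methyl end is C5, which carries H5 among its three hydrogens. N1 carries a sulfonyl group, whose sulfur has two oxygens and a furan ring. That ring has five atoms, one of them oxygen, and it is joined to the sulfonyl sulfur through a ring carbon. The reaction as drawn is `C[S@@:9]([CH2:6][CH3:5])=[N:1]S(=O)(=O)c1ccoc1>>[CH2:5]=[CH2:6].C[S:9][NH:1]S(=O)(=O)c1ccoc1`. One molecule goes in and two come out. N1 takes H5 from C5: H5-C5 breaks and H5-N1 forms. In the same step C6-S9 breaks, and C5-C6 rises to a double bond. The two carbons of the ethyl group leave as ethene. In the other product, N1 now bears the former H5, and S9, with its ethyl group gone, is joined to N1 by a single bond. This reaction's class has a card (a summary in numbers, counted over reactions of one class), which rests on 40 reactions of our own computing; each is, as drawn, a syn elimination of a sulfilimine over five centres, the nitrogen taking the beta hydrogen, giving an alkene and a sulfenamide; these reactions all start from an N-acylsulfilimine with an ethyl group or a tert-butyl group on sulfur, or an N-sulfonylsulfilimine with an ethyl group or a tert-butyl group on sulfur. The setting: electronic energy, ωB97M-V/def2-TZVP//B3LYP-D3(BJ)/def2-SVP, the gas phase; a barrier is measured from the minimum at the reactant end of the path. From 30.0 kcal/mol to 35.7 kcal/mol run the middle eight tenths of the card's barriers; the median of all is 33.9 kcal/mol. On its own members, one left out at a time, the card's estimate errs by 1.7 kcal/mol on the mean and stays within two kcal/mol for 70% of them. Estimated from the other members alone, this reaction's barrier is 33.7 kcal/mol. The barrier that the calculation finds for this reaction is 34.3 kcal/mol. Held against the range that eight in ten of the card's barriers fill, this barrier lies inside it. The estimate stands 0.6 kcal/mol too low, which is smaller than the 1.7 kcal/mol that the card errs by on the mean. At the saddle point, the card has H5-N1 between 1.40 Å and 1.47 Å in eight of ten reactions and estimates 1.43 Å; calculated: 1.43 Å; the card has H5-C5 between 1.25 Å and 1.30 Å in eight of ten reactions and estimates 1.28 Å; calculated: 1.28 Å; the card has C6-S9 between 2.39 Å and 2.55 Å in eight of ten reactions and estimates 2.41 Å; calculated: 2.41 Å.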